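`C[n:1]1cc(N)[cH:12][cH:7]1>>C[N:1]1[CH+]C(N)=[C-:12][CH2:7]1` is the first reaction; `C/[CH:11]=[C:10](/N)[C:5](=[O:13])[OH:3]>>C[C@H:11]([OH:3])[C:10](N)=[C:5]=[O:13]` is the second reaction. Which of the two has the higher barrier, the shift of a hydrogen atom between neighbouring ring carbons of an aminopyrrole or the shift of a hydroxyl group from the carboxyl carbon to the alkene carbon of an unsaturated amino acid, and is the answer in electronic energy also the answer in free energy?

The first reaction starts from `C[n:1]1cc(N)[cH:12][cH:7]1`. It is a pyrrole: a ring of five atoms, one nitrogen and four carbons. The nitrogen N1 carries a methyl group. Going round from N1, the ring holds a carbon with one hydrogen, a carbon with an amino group, C12 with the hydrogen H12, and C7 with a hydrogen of its own. C7 closes the ring back to N1.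

One bond breaks and one forms. C12-H12 breaks and C7-H12 forms. H12 leaves C12 for the neighbouring carbon C7, and every other atom stays joined to the partners it had. At the transition state C12, H12 and C7 form a ring of three atoms. N1 stands outside that ring, bonded to C7.

The product is `C[N:1]1[CH+]C(N)=[C-:12][CH2:7]1`. C7 now holds two hydrogens and is a saturated methylene carbon between N1 and C12. C12 has given up its hydrogen and is drawn with a negative formal charge and a double bond to the carbon that bears the amino group. The carbon between that one and N1 is drawn with a positive formal charge. The ring of five atoms is still closed, and the methyl group and the amino group are untouched. The two formal charges are what was absent at the start.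

The second reaction starts from `C/[CH:11]=[C:10](/N)[C:5](=[O:13])[OH:3]`. It is an open chain, an unsaturated carboxylic acid. C11 carries a methyl group and one hydrogen and is joined by a double bond to C10. C10 carries an amino group and the carboxyl carbon C5. C5 holds the carbonyl oxygen O13 and the hydroxyl oxygen O3.

Here too one bond breaks and one forms. C5-O3 breaks and C11-O3 forms. The hydroxyl group goes over whole, its hydrogen still on O3, from the carboxyl carbon to the other end of the double bond. C10-C11 drops to a single bond, and C5-C10 rises to a double bond. At the transition state O3, C5, C10 and C11 form a ring of four atoms, with O13 outside it on C5.

The product is `C[C@H:11]([OH:3])[C:10](N)=[C:5]=[O:13]`. C11 is now a saturated carbon with four different partners: the methyl group, a hydrogen, the hydroxyl group and C10. It is drawn as a stereocentre. C5 stands between two double bonds, one to C10 and one to O13, which is a ketene group. The amino group stays on C10. An alcohol and a ketene stand where an acid and an alkene stood.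

The drawings show what the two reactions share. Each molecule bears a methyl group and an amino group on an unsaturated carbon. In each, one group leaves one carbon and arrives at another, and nothing is split off. Other things differ. The pyrrole is cyclic and holds nitrogen in its ring; the acid is an open chain with two oxygens. The pyrrole's product is drawn with formal charges, the acid's product is drawn neutral throughout. The wandering group is a single hydrogen atom in the pyrrole and an oxygen with its hydrogen in the acid. The two carbons concerned are direct neighbours in the pyrrole, while in the acid one carbon lies between them.

Read off the two lists of bonds, one or more of the bonds that form or break in the first reaction end at a hydrogen atom, in the second reaction none does; both start from one molecule and end as one.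

Each barrier is counted from the minimum at the reactant end of the path; all stand at ωB97M-V/def2-TZVP on geometries from B3LYP-D3(BJ)/def2-SVP in the gas phase. A frequency calculation at B3LYP-D3(BJ)/def2-SVP gives the zero-point and thermal terms; the temperature is 298.15 K.

The first reaction's barrier in kcal/mol: electronic energy 70.2; with zero-point energy 67.2; enthalpy 67.1; free energy (harmonic, 1 atm) 67.3; free energy (low modes after Grimme, 1 M) 67.3.

From electronic energy to free energy, the second reaction's barrier in kcal/mol reads 70.8 (electronic energy), 68.9 (zero-point energy added), 68.5 (enthalpy), 70.5 (free energy, harmonic, 1 atm), 69.6 (free energy, low modes after Grimme, 1 M).

From 1 atm to 1 M neither free-energy barrier moves: in each reaction one species becomes one saddle point. The low modes' treatment after Grimme moves the first reaction's barrier by 0.0 and the second's by -0.9 kcal/mol in the last step, apart from the standard state.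

For the hydrogen that moves from C12 to C7, -3.0 kcal/mol is the first reaction's zero-point step; the 830 reactions from one molecule, where a hydrogen goes from carbon to carbon, have a median of -3.7, with the first tenth at -5.2 and the last at -2.7 kcal/mol: it lies between the two tenths. Where the hydroxyl oxygen O3 travels from C5 to C11, the second reaction's zero-point step, -1.9 kcal/mol, lies between the first and the last tenth of the 2,894 reactions from one molecule with no hydrogen among the atoms whose bonds form or break, whose changing bonds close a ring of four: median -1.9, first and last tenth -3.3 and -0.8 kcal/mol.

With the hydrogen shift beside the hydroxyl shift, adding zero-point energy moves the first reaction's barrier by -3.0 and the second reaction's by -1.9 kcal/mol: the first reaction's step is the lower by 1.1 kcal/mol. Counted off the drawings, the pyrrole has eight bonds to hydrogen and the acid seven; above 2,500 cm-1 the first reaction has eight modes in the reactant and seven at the saddle point, the second seven and seven; in both the first count equals the number of bonds to hydrogen atoms. In the pyrrole C12-H12 breaks and C7-H12 forms, and of the two zero-point steps the modes above 2,500 cm-1 give -4.8 in the first reaction and -0.5 kcal/mol in the second, 4.3 kcal/mol apart, the lower in the first reaction; all other modes together give +1.8 in the first and -1.4 kcal/mol in the second. Between a shift of hydrogen and a shift of hydroxyl, the zero-point step is the lower where a hydrogen is among the atoms whose bonds form or break, as in 79 of 100 pairs of this kind. The modes above 2,500 cm-1 are the stretches of the bonds to hydrogen; in the first reaction the hydrogen whose bond breaks has no such stretch at the saddle point, and that stretch's zero-point energy comes off the barrier.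

For the pyrrole's hydrogen shift and the acid's hydroxyl shift, in electronic energy the two barriers lie within 1.0 kcal/mol of each other; in free energy (low modes after Grimme, 1 M) the second reaction's is the higher by 2.3 kcal/mol.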